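The forecaster's first thought on seeing the structures was to ask which group had moved. The reaction as drawn is `C=[CH:1][CH2:3]/[N:8]=[N:2]/N>>C=[CH:1][N:2](N)[N:8]=[CH2:3]`. C1, the inner carbon of the vinyl group, starts on C3 and ends on N2, the nitrogen that carries the amino group. The C1-N2 bond forms and C3-C1 breaks, while N2-N8 drops to a single bond and C3-N8 rises to a double bond. N2 keeps its amino group throughout, and the outer carbon of the vinyl group stays attached to C1.

The forecaster pictured a vinyl shift through a ring of four atoms: C1, C3, N8 and N2. The forecaster reasoned that this shift would lack extended delocalization, with the outer vinyl carbon left as a spectator. It reasoned that a concerted four-centre shift should be disfavored by its orbitals. The forecaster argued that a strong carbon-carbon single bond must break here, and that the tight ring would add its own cost. The amino group should help a little by pushing electron density toward the nitrogen framework. The vinyl group might also spread some of the developing character over its two carbons. The forecaster concluded that these effects would soften the cost and would leave it in place, and it settled on a single figure for the barrier. The forecaster assumed that the bond broken and the bond formed are of comparable strength. Since both changes would run in concert around a small ring, the transition state should be roughly symmetric in bond progress. The forecaster pictured C3-C1 and C1-N2 stretched to the same length, and it expected a central position between reactant and product.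

Now to the calculation. The level is ωB97M-V/def2-TZVP//B3LYP-D3(BJ)/def2-SVP in the gas phase and the energies are given in electronic energy, unless something else is named; a barrier is counted from the minimum at the reactant end of the path. The height of the climb comes next. Keeping the structures of the saddle point and of the minima on both sides as B3LYP-D3(BJ)/def2-SVP gave them, the barrier in electronic energy above the minimum at the reactant end of the path in the gas phase is 73.9 kcal/mol at B3LYP-D3(BJ)/def2-SVP, 76.7 kcal/mol at M06-2X/def2-TZVP and 77.2 kcal/mol at ωB97M-V/def2-TZVP. The blind forecast of 48.0 kcal/mol for the barrier in electronic energy above the minimum at the reactant end of the path at ωB97M-V/def2-TZVP//B3LYP-D3(BJ)/def2-SVP in the gas phase came out 29.2 kcal/mol too low. For the balance of the whole step, the calculation arrives at a reaction energy of 15.8 kcal/mol in electronic energy between the minima at the two ends of the path at ωB97M-V/def2-TZVP//B3LYP-D3(BJ)/def2-SVP in the gas phase.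

Then the two bonds themselves. The carbon-carbon bond that breaks comes with a C3-C1 distance of 1.50 Å at the reactant end of the path and a C3-C1 distance of 1.88 Å at the transition state. The forecast of 2.05 Å for C3-C1 came out 0.17 Å too long. On the forming side, the optimised structure has a C1-N2 distance of 1.55 Å. The forecast of 2.05 Å for C1-N2 came out 0.50 Å too long. The finished bond comes to a C1-N2 distance of 1.39 Å at the product end of the path.

The charges are IAO charges and the bond orders are of Wiberg's kind, in the IAO basis, at B3LYP-D3(BJ)/def2-SVP. How far has each bond come? The bonds that form and break stand at a C1-N2 bond order of 0.78 at the transition state and a C3-C1 bond order of 0.59. The two bonds of the chain carry a C3-N8 bond order of 1.18 and an N2-N8 bond order of 1.54. C1-N2 has made 70% of its change in bond order, and C3-C1 has made 42% of its change in bond order. Bond progress is thus less symmetric than the forecaster guessed, with C1-N2 ahead. The two forming and breaking bonds have made 56% of their change in bond order on average, and the calculation adds a synchronicity of 0.75 at the transition state. The atoms tell their part as well: C3 has a charge of -0.14 e on C3 at the reactant end of the path and a charge of -0.23 e on C3 at the transition state. N2 has a charge of -0.04 e on N2 at the reactant end of the path and a charge of 0.18 e on N2 at the transition state. The path runs in one stage, and along the path C3-C1 lags behind C1-N2. Last comes the position along the path: the blind forecast that the transition state would be central holds: the transition state is central.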